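Question: how far along its path does the saddle point of this step lie, and where does that place the step among others of its class?

In `O=C[C:5]#[N+:7][S-:3].CC(C)(C)[C:8]#[CH:4]>>CC(C)(C)[c:8]1[s:3][n:7][c:5](C=O)[cH:4]1`, the reacting atoms of the nitrile sulfide carry a formyl group on C5 and no substituent on S3, while the reacting atoms of the alkyne carry a tert-butyl group on C8 and a hydrogen on C4. As drawn, from left to right, this step is a 1,3-dipolar cycloaddition of a nitrile sulfide to an alkyne.

The nitrile sulfide is `O=C[C:5]#[N+:7][S-:3]`. Its chain of atoms runs from the formyl carbon through C5 and N7 to S3. C5-N7 is drawn as a triple bond, S3 is joined to N7 by a single bond, N7 bears a formal positive charge and S3 bears a formal negative charge. The formyl carbon, with its hydrogen and its doubly bonded oxygen, is attached directly to C5, one of the two atoms that react at the carbon end of this chain.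

The alkyne is `CC(C)(C)[C:8]#[CH:4]`. C4-C8 is drawn as a triple bond. C4 is the end of the alkyne and holds its hydrogen, and C8 is attached to the central carbon of the tert-butyl group, which carries three methyl groups.

Two bonds form, C5-C4 and S3-C8, and these join the two ends of the nitrile sulfide chain to the two alkyne carbons. The pairing as drawn takes S3 to the carbon bearing the tert-butyl group and C5 to the carbon bearing the hydrogen. No bond breaks as drawn. With the ring bonds written as localised single and double bonds, C5-N7 drops to a double bond and C4-C8 drops to a double bond. The formal charges on N7 and S3 are absent from the drawn product.

The product is `CC(C)(C)[c:8]1[s:3][n:7][c:5](C=O)[cH:4]1`. It contains a five-membered ring. Read round, that ring runs from C8 through S3, N7, C5 and C4 back to C8. The tert-butyl group stands on C8, next to S3, and the formyl group stands on C5, next to N7. C4 keeps its hydrogen and stands between the two substituted carbons.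

How far a bond has come means the share that it has made of its change in Wiberg bond order between the path's two ends; energies are electronic, at B3LYP-D3(BJ)/def2-SVP, in the gas phase, counted from the complex of the two partners. The step has a barrier of 6.3 kcal/mol and a reaction energy of -80.5 kcal/mol. The saddle point has C5-C4 at 2.11 Å (bond order 0.29) and S3-C8 at 3.50 Å (bond order 0.12). At the saddle point the two forming bonds have come 16% of their way on the mean; its class, 205 steps computed alike, has a median of 18%, with eight of ten from 16% to 20%: this step lies at the lower edge of that span. Of these steps the half with a reaction energy of -75.4 kcal/mol or under has its saddle points at a median of 17%, the other half at 19%: in this class the bonds have come less far at the saddle points of the more downhill steps; this step is of the more downhill half. Its class beside two others computed alike, in the order of their median reaction energies; each gives that median and the median of how far the bonds have come at the saddle points: this step's own class, 205 steps: -75.4 kcal/mol, 18%; 90 steps of the kind a [3,3]-sigmatropic rearrangement of an allylic imidate to an amide (the Overman type): -19.1 kcal/mol, 45%; 45 steps of the kind a loss of dihydrogen from a cyclohexa-1,4-diene to an arene: -3.4 kcal/mol, 47%. With the geometries unchanged, a better level, ωB97M-V/def2-TZVP, gives this step a barrier of 10.5 kcal/mol and a reaction energy of -90.8 kcal/mol. At ωB97M-V/def2-TZVP the median reaction energy for this step's class would be about -83 kcal/mol in place of -75.4 kcal/mol.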